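In `O[CH:2]1[O:5]O[C:1]12C[O:7]2>>O[CH:2]1[O:7]C[C:1]12O[O:5]2`, C1-O5 and C2-O7 are the bonds that form, and C1-O7 and C2-O5 are the bonds that break. A class here gathers steps in which the same bonds change; in this step two carbon-oxygen bonds form and two carbon-oxygen bonds break; its fellow members are steps that start from one molecule, from two public data sets, recomputed here. For the class it counts which bonds change and which of them share an atom, nothing else in the molecule; no member has more than 9 non-hydrogen atoms.

What is the molecule that starts? The reactant `O[CH:2]1[O:5]O[C:1]12C[O:7]2` has two rings that share C1. One is a four-membered ring of C1, C2, O5 and a second oxygen, with O5 and that second oxygen bonded to each other. The other is a three-membered ring of C1, O7 and a methylene carbon.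

What sits at the reacting atoms? C1 carries no hydrogen: its four bonds go to C2, the methylene carbon, the second oxygen and O7. C2 bears a hydroxyl group and one hydrogen besides C1 and O5. O5 and O7 carry no hydrogen either, and each has two ring bonds.

How are the four atoms arranged at the saddle point? There C1, O5, C2 and O7 form a ring of four atoms.

What is new in the product `O[CH:2]1[O:7]C[C:1]12O[O:5]2`? O7 now links C2 to the methylene carbon, closing a four-membered ring with C1. O5 now sits on C1, in a three-membered ring with the second oxygen. C2 bears O7 where it bore O5, and C1 bears O5 where it bore O7.

The two barriers told here count from the minimum at the reactant end of the path; in this class one molecule passes through the saddle point; all at B3LYP-D3(BJ)/def2-SVP in the gas phase, the geometries and harmonic frequencies too. The energy that vibrations keep at absolute zero, the zero-point energy, differs between starting point and saddle point: that difference is added to the electronic barrier. -2.0 kcal/mol: that is the correction of this step, whose barrier is 61.0 kcal/mol in electronic energy and 59.0 kcal/mol with zero-point energy. Over 127 counted steps of the class: a median correction of -3.4 kcal/mol, -4.2 kcal/mol to -2.8 kcal/mol for four in five; this step's correction lies over that range. The rule to carry over: electronic barrier less 3.4 kcal/mol gives the barrier with zero-point energy, within 0.8 kcal/mol for at least four in five counted steps. For this step the median correction gives 57.6 kcal/mol, the computed barrier 59.0 kcal/mol: a gap of 1.4 kcal/mol, outside the margin.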